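The step `O=S(=O)(c1ccccc1)[C:7]([CH:1]=[CH2:2])=[CH2:4].FC(F)[CH:3]=[O:9]>>O=S(=O)(c1ccccc1)[C:7]1=[CH:1][CH2:2][C@@H:3](C(F)F)[O:9][CH2:4]1` has to make two bonds, C2-C3 and C4-O9. C3-O9 drops to a single bond, C2-C1 drops to a single bond and C7-C4 drops to a single bond, while C1-C7 rises to a double bond. Read from the drawing, C7 keeps its phenylsulfonyl group, and the ring of the product runs through C7, C1, C2, C3, O9 and C4, six atoms in all.

The step drawn here, read from left to right, is a hetero-Diels-Alder reaction of a diene with a heterodienophile.

That much the structures settle. What they leave open is the height of the barrier, and a careful reader asks at once: a barrier at which level? The saddle point and the minima on both sides were optimised at B3LYP-D3(BJ)/def2-SVP, and every other level here is a single point on those structures. Which of these levels to trust remains an open question; what can be known is what each one gives. Here the level is B3LYP-D3(BJ)/def2-SVP in the gas phase, energies are told in electronic energy and a barrier is measured from the separated molecules, save where something else is named.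

How high is the barrier on these terms? The calculation gives an 8.2 kcal/mol barrier at B3LYP-D3(BJ)/def2-SVP in the gas phase, in electronic energy, above the separated molecules. And what separates the two ends of the step? The optimised minima yield a reaction energy of -37.1 kcal/mol at B3LYP-D3(BJ)/def2-SVP in the gas phase, in electronic energy, between the separate, relaxed molecules of the two sides.

Is either number tied to that level? The next thing to check is PBE0-D3(BJ)/def2-SVP, which keeps the basis set of the geometry's level. On those geometries it returns a 6.8 kcal/mol barrier at PBE0-D3(BJ)/def2-SVP//B3LYP-D3(BJ)/def2-SVP in the gas phase, in electronic energy, above the separated molecules. For the two ends of the step, this level has a reaction energy of -46.0 kcal/mol at PBE0-D3(BJ)/def2-SVP//B3LYP-D3(BJ)/def2-SVP in the gas phase, in electronic energy, between the separate, relaxed molecules of the two sides. Set against B3LYP-D3(BJ)/def2-SVP, PBE0-D3(BJ)/def2-SVP//B3LYP-D3(BJ)/def2-SVP lowers the barrier, counted from the separated molecules, by 1.4 kcal/mol; both barriers are in electronic energy in the gas phase.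

Three levels remain, all with one functional, each with its own basis set. What does M06-2X/6-31G(d) give? The same structures carry a 10.6 kcal/mol barrier at M06-2X/6-31G(d)//B3LYP-D3(BJ)/def2-SVP in the gas phase, in electronic energy, above the separated molecules. The two ends stand apart by a reaction energy of -43.3 kcal/mol at M06-2X/6-31G(d)//B3LYP-D3(BJ)/def2-SVP in the gas phase, in electronic energy, between the separate, relaxed molecules of the two sides. Set against B3LYP-D3(BJ)/def2-SVP, M06-2X/6-31G(d)//B3LYP-D3(BJ)/def2-SVP raises the barrier, counted from the separated molecules, by 2.4 kcal/mol; both barriers are in electronic energy in the gas phase.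

Does the number stay put when the basis set changes? With M06-2X/6-311+G(d,p) the saddle point comes out at a 13.5 kcal/mol barrier at M06-2X/6-311+G(d,p)//B3LYP-D3(BJ)/def2-SVP in the gas phase, in electronic energy, above the separated molecules. The ends of the step show a reaction energy of -37.8 kcal/mol at M06-2X/6-311+G(d,p)//B3LYP-D3(BJ)/def2-SVP in the gas phase, in electronic energy, between the separate, relaxed molecules of the two sides. Set against B3LYP-D3(BJ)/def2-SVP, M06-2X/6-311+G(d,p)//B3LYP-D3(BJ)/def2-SVP raises the barrier, counted from the separated molecules, by 5.3 kcal/mol; both barriers are in electronic energy in the gas phase.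

One basis set is left to ask about, in M06-2X/def2-TZVP. On the same geometries the answer is a 15.5 kcal/mol barrier at M06-2X/def2-TZVP//B3LYP-D3(BJ)/def2-SVP in the gas phase, in electronic energy, above the separated molecules. For the ends of the step the calculation has a reaction energy of -36.8 kcal/mol at M06-2X/def2-TZVP//B3LYP-D3(BJ)/def2-SVP in the gas phase, in electronic energy, between the separate, relaxed molecules of the two sides. Set against B3LYP-D3(BJ)/def2-SVP, M06-2X/def2-TZVP//B3LYP-D3(BJ)/def2-SVP raises the barrier, counted from the separated molecules, by 7.3 kcal/mol; both barriers are in electronic energy in the gas phase.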